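What the forecaster could see was the drawn reaction, `[CH2:9]=[O+:1][O-:3].N#Cc1cccc(C[OH:7])c1>>N#Cc1cccc(C[O:7][CH2:9][O:1][OH:3])c1`, together with the bonds that change, the level and the medium; what it could not see was any number from the calculation. The step drawn here, read from left to right, is a gas-phase addition of the O-H bond of a single water or alcohol molecule across a carbonyl oxide. Partner A is `[CH2:9]=[O+:1][O-:3]`, which bears O1, O3 and C9, and partner B is `N#Cc1cccc(C[OH:7])c1`, which bears H7 and O7. In the drawing, C9-O7 and O3-H7 form and O7-H7 breaks, while C9-O1 drops to a single bond in the same step. In the product O7, C9, O1 and O3 stand in a row, with the former H7 on O3. The ring of partner B carries a cyano group meta to the methylene group that bears O7.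

The forecaster reasoned that the unsubstituted carbon C9 would be open to attack and that O3 would be a strong proton acceptor. It expected the cyano group to alter the nucleophilicity of O7 and the acidity of H7 only slightly, and it judged the net effect on the barrier to be small. The forecaster pictured the complex of the two partners with the hydroxyl proton already aimed at O3, and it expected this arrangement to ease the climb from the complex. The forecaster expected an early transition state because the step should be strongly exothermic and the partners pre-organised. It reasoned that C9-O7 would still be long at the saddle point and that O7-H7 would be only slightly stretched.

The calculation's account begins with the shape of the path: the path has a single stage. Energies come next, and they need a stated convention. Here, unless something else is named, an energy here is an enthalpy at ωB97M-V/def2-TZVP on geometries from B3LYP-D3(BJ)/def2-SVP in the gas phase, and a barrier is counted from the complex of the two partners. Between its two ends the step carries a -43.1 kcal/mol reaction energy in enthalpy between the minima at the two ends of the path at ωB97M-V/def2-TZVP//B3LYP-D3(BJ)/def2-SVP in the gas phase. The height of the saddle point was evaluated with several methods on the same geometries: with the saddle point and the minima on both sides kept as optimised at B3LYP-D3(BJ)/def2-SVP, the barrier in enthalpy above the complex of the two partners in the gas phase comes to 3.0 kcal/mol at B3LYP-D3(BJ)/def2-SVP, 4.2 kcal/mol at M06-2X/6-311+G(d,p), 3.9 kcal/mol at M06-2X/def2-TZVP, 4.3 kcal/mol at ωB97X-D/def2-SVP and 2.8 kcal/mol at ωB97M-V/def2-TZVP. The blind forecast of 3.0 kcal/mol for the barrier in enthalpy above the complex of the two partners at ωB97M-V/def2-TZVP//B3LYP-D3(BJ)/def2-SVP in the gas phase lies 0.2 kcal/mol over the calculated value and counts as a hit.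

The geometry of the saddle point is the next matter. On the carbon side, the path closes with C9-O7 measuring 1.40 Å at the product end of the path, and the saddle point itself has C9-O7 measuring 2.03 Å at the transition state. The forecast of 1.90 Å for C9-O7 is 0.13 Å shorter than the calculated value and counts as a hit. The hydroxyl group of partner B starts out with O7-H7 measuring 0.98 Å at the reactant end of the path and arrives at O7-H7 measuring 1.05 Å at the transition state. The forecast of 1.05 Å for O7-H7 is exactly the calculated value and counts as a hit. At the oxygen receiving the proton, the optimised structure has O3-H7 measuring 1.53 Å, and the path closes with O3-H7 measuring 0.97 Å at the product end of the path.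

As for what reaching this geometry costs, the electronic distortion energy of partner A at B3LYP-D3(BJ)/def2-SVP in the gas phase, 12.2 kcal/mol, is larger than that of partner B, 6.4 kcal/mol. Set against that cost stands an electronic interaction energy of -26.9 kcal/mol between the two distorted partners at the transition state at B3LYP-D3(BJ)/def2-SVP in the gas phase.

Charges and bond orders need a definition of their own: bond orders are Wiberg bond orders in the IAO basis and charges are IAO charges, at B3LYP-D3(BJ)/def2-SVP. Between the partners, partner A has taken up 0.08 e of charge at the transition state, and partner B has given up 0.08 e of charge at the transition state. The saddle point carries C9-O7 with a bond order of 0.32 at the transition state, and beside it stand O3-H7 with a bond order of 0.23 and O7-H7 with a bond order of 0.64. Bond by bond, C9-O7 has covered 31% of the way to its product bond order; O3-H7 has covered 18% of the way to its product bond order; O7-H7 has covered 17% of the way to its product bond order. Over the whole set, the three forming and breaking bonds have made 22% of their change in bond order on average, with a synchronicity of 0.80 at the transition state. The blind forecast that the transition state would be early holds: this is an early transition state.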